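Two bonds have to be made in `C1CC1[N+:1](=[CH2:7])[O-:5].CO/[CH:8]=[CH:4]/C#N>>CO[C@@H:8]1[O:5][N:1](C2CC2)[CH2:7][C@H:4]1C#N`: C7-C4 and O5-C8. As drawn, no bond breaks outright, yet C7-N1 drops to a single bond and C4-C8 drops to a single bond. The structures fix the roles of these atoms: C7 is the methylene end of `[CH2:7]=[N+:1]([O-:5])C1CC1`, O5 is its oxygen, and N1 carries the cyclopropyl ring, while in `CO/[CH:8]=[CH:4]/C#N` C8 bears the methoxy group and C4 bears the cyano group. The product holds a ring of five atoms: O5, N1, C7, C4 and C8. The step drawn here, read from left to right, is a 1,3-dipolar cycloaddition of a nitrone to an alkene.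

The saddle point and the minima on both sides were optimised at B3LYP-D3(BJ)/def2-SVP in the gas phase; every other level in this discussion is a single point on those geometries. At the saddle point the five reacting atoms form a ring, and the arrangement is exo, with the cyano group as the reference. How high is the barrier, how much energy separates the two sides of the reaction, and how far do these numbers differ from level to level? The setting, unless another is named: electronic energy, B3LYP-D3(BJ)/def2-SVP, the gas phase, with a barrier measured from the separated molecules. The step has a 6.6 kcal/mol barrier above the separated molecules, in electronic energy at B3LYP-D3(BJ)/def2-SVP in the gas phase. Across the whole step the calculation finds a reaction energy of -29.7 kcal/mol between the separate, relaxed molecules of the two sides, in electronic energy at B3LYP-D3(BJ)/def2-SVP in the gas phase.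

Two of the single points share a basis set: B3LYP/6-31G(d) and M06-2X/6-31G(d). The former returns a 14.3 kcal/mol barrier above the separated molecules, in electronic energy at B3LYP/6-31G(d)//B3LYP-D3(BJ)/def2-SVP in the gas phase. For the two ends of the step it returns a reaction energy of -25.2 kcal/mol between the separate, relaxed molecules of the two sides, in electronic energy at B3LYP/6-31G(d)//B3LYP-D3(BJ)/def2-SVP in the gas phase. Set against the starting point, going from B3LYP-D3(BJ)/def2-SVP to B3LYP/6-31G(d)//B3LYP-D3(BJ)/def2-SVP, in electronic energy in the gas phase, raises the barrier, counted from the separated molecules, by 7.7 kcal/mol. The latter returns a 7.7 kcal/mol barrier above the separated molecules, in electronic energy at M06-2X/6-31G(d)//B3LYP-D3(BJ)/def2-SVP in the gas phase. Its figure for the two ends is a reaction energy of -40.3 kcal/mol between the separate, relaxed molecules of the two sides, in electronic energy at M06-2X/6-31G(d)//B3LYP-D3(BJ)/def2-SVP in the gas phase. In the same terms, going from B3LYP-D3(BJ)/def2-SVP to M06-2X/6-31G(d)//B3LYP-D3(BJ)/def2-SVP, in electronic energy in the gas phase, raises the barrier, counted from the separated molecules, by 1.1 kcal/mol.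

Three single points remain, one functional with three basis sets: ωB97X-D/def2-SVP, ωB97X-D/def2-TZVP and ωB97X-D/6-311+G(d,p). The step now has an 8.4 kcal/mol barrier above the separated molecules, in electronic energy at ωB97X-D/def2-SVP//B3LYP-D3(BJ)/def2-SVP in the gas phase, and the two ends are separated by a reaction energy of -37.2 kcal/mol between the separate, relaxed molecules of the two sides, in electronic energy at ωB97X-D/def2-SVP//B3LYP-D3(BJ)/def2-SVP in the gas phase. Going from B3LYP-D3(BJ)/def2-SVP to ωB97X-D/def2-SVP//B3LYP-D3(BJ)/def2-SVP, in electronic energy in the gas phase, raises the barrier, counted from the separated molecules, by 1.8 kcal/mol. The next basis set brings a 13.5 kcal/mol barrier above the separated molecules, in electronic energy at ωB97X-D/def2-TZVP//B3LYP-D3(BJ)/def2-SVP in the gas phase. Beside it stands a reaction energy of -31.4 kcal/mol between the separate, relaxed molecules of the two sides, in electronic energy at ωB97X-D/def2-TZVP//B3LYP-D3(BJ)/def2-SVP in the gas phase. Going from B3LYP-D3(BJ)/def2-SVP to ωB97X-D/def2-TZVP//B3LYP-D3(BJ)/def2-SVP, in electronic energy in the gas phase, raises the barrier, counted from the separated molecules, by 6.9 kcal/mol. The third basis set brings an 11.3 kcal/mol barrier above the separated molecules, in electronic energy at ωB97X-D/6-311+G(d,p)//B3LYP-D3(BJ)/def2-SVP in the gas phase. Beside that stands a reaction energy of -33.2 kcal/mol between the separate, relaxed molecules of the two sides, in electronic energy at ωB97X-D/6-311+G(d,p)//B3LYP-D3(BJ)/def2-SVP in the gas phase. Going from B3LYP-D3(BJ)/def2-SVP to ωB97X-D/6-311+G(d,p)//B3LYP-D3(BJ)/def2-SVP, in electronic energy in the gas phase, raises the barrier, counted from the separated molecules, by 4.7 kcal/mol.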